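Reacting atoms first, in `[CH:9]#[N+:3][S-:5].C[N:6]=[CH2:1]>>C[N:6]1[S:5][N:3]=[CH:9][CH2:1]1`: a methyl group sits on N6, C1 is a methylene end, and C9 bears one hydrogen. As drawn, from left to right, this step is a 1,3-dipolar cycloaddition of a nitrile sulfide to an imine. This way round is one of two ways in which these two partners could add; calculation alone does not settle which way such partners take in an experiment. The left side holds two molecules. `[CH:9]#[N+:3][S-:5]` is the nitrile sulfide, an open chain of three heavy atoms: C9 is triple-bonded to N3, which carries the formal plus charge, and S5 on N3 carries the formal minus charge. `C[N:6]=[CH2:1]` is the imine, with a double bond between C1 and N6. The right side holds one molecule, `C[N:6]1[S:5][N:3]=[CH:9][CH2:1]1`, a five-membered ring of C1, C9, N3, S5 and N6 with no formal charges. New on the product side are C9-C1 and S5-N6, one at each end of the three-atom chain. No bond is gone outright. C1-N6 drops to a single bond. C9-N3, triple on the left, is drawn double on the right. The geometries come from B3LYP-D3(BJ)/def2-SVP and stay the same at both levels; the energies are electronic, in the gas phase; reaction energies are differences between the separate, relaxed molecules of the two sides. The reaction energy of this step is -32.1 kcal/mol at B3LYP-D3(BJ)/def2-SVP, -31.3 kcal/mol at B3LYP-D3(BJ)/def2-TZVP, a shift of +0.8 kcal/mol. Among the 69 steps counted for this class, the shift has a median of +5.1 kcal/mol, eight of ten from +3.6 kcal/mol to +6.6 kcal/mol; this step is not among those counted; it lies under that span. As to a further step of the class, add 5.1 kcal/mol to its reaction energy at B3LYP-D3(BJ)/def2-SVP to estimate the one at B3LYP-D3(BJ)/def2-TZVP, allowing 1.5 kcal/mol (how far the span above reaches from its median); what the margin covers is the shift's spread among the counted steps, not the error of either level. Applied to this step, the rule turns -32.1 kcal/mol into -27.0 kcal/mol (plus 5.1 kcal/mol), where B3LYP-D3(BJ)/def2-TZVP gives -31.3 kcal/mol, a gap of 4.3 kcal/mol, outside the margin. With the geometries unchanged, a better level, ωB97M-V/def2-TZVP, gives this step a reaction energy of -40.8 kcal/mol.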